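`[H]/[N:12]=[C:4](/O)[CH2:10][CH:8]=O>>O=[CH:8][C@@:4]1(O)[NH:12][CH2:10]1` is the first reaction, and `[NH2:14][c:5]1[n:7][n:13][cH:6][n:2][cH:16]1>>[H]/[N:14]=[C:5]1/[N:7]=[N:13][CH2:6][N:2]=[CH:16]1` is the second. How near to each other do the barriers of the formyl shift that closes a three-membered ring and of the hydrogen shift from an amino nitrogen to a ring carbon lie in electronic energy, and which of the two stands higher in free energy?

The first reactant is an open chain of three carbons. At one end sits C8, the carbon of an aldehyde group, with its oxygen and its hydrogen. In the middle stands C10, a methylene carbon. At the other end is C4, which bears a hydroxyl group and is doubly bonded to N12, a nitrogen with one hydrogen of its own. The chain holds no ring. Its drawing counts five bonds to hydrogen: one on N12, one on the hydroxyl oxygen, two on C10 and one on C8.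

In the product these atoms are connected differently. C4, C10 and N12 make up a three-membered ring, and C4 carries both the hydroxyl group and the aldehyde group. Two bonds form, C4-C8 and C10-N12. One breaks, C10-C8. The bond C4-N12 drops to a single bond and becomes a side of the ring. All four changes belong to the same step, and at the transition state the reacting atoms form a ring of four atoms. Read atom by atom, the aldehyde carbon C8 exchanges C10 for C4 as its neighbour and keeps its oxygen and its hydrogen. C10 exchanges C8 for N12, keeps both its hydrogens and remains a methylene carbon. C4 goes from three neighbours to four, and N12 from one heavy neighbour to two. The hydroxyl group stays on C4, and N12 keeps its hydrogen, which leaves five bonds to hydrogen on the product side too. What stands at the end that was absent at the start is a ring, with a ring nitrogen, and a carbon with four different neighbours, drawn with a defined configuration.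

The second reactant is a six-membered ring of three carbons and three nitrogens, drawn with alternating bonds all the way round. Starting from C5, the ring runs through N7, N13, C6, N2 and C16 and back to C5. N7 and N13 are neighbours, C6 lies between N13 and N2, and C16 lies between N2 and C5. C5 bears the amino group, whose nitrogen is N14; this nitrogen holds H14 and one further hydrogen. C6 and C16 carry one hydrogen each. The drawing counts four bonds to hydrogen: two on N14, one on C6 and one on C16. C6 lies three ring bonds from C5, whichever way round one counts.

In the product the same six atoms still form the ring, and the former H14 sits on C6. C6-H14 forms and N14-H14 breaks. The other six changes are changes of order. N14-C5 rises to a double bond, and so do C16-N2 and N13-N7. C5-N7, N2-C6 and C6-N13 each drop to a single bond. The product therefore shows a double bond from C5 out of the ring to N14, which keeps one hydrogen, a double bond between N7 and N13, and another between N2 and C16. C6 has become a methylene carbon with four single bonds, and it interrupts the alternation round the ring. The count of bonds to hydrogen stays at four, one fewer on N14 and one extra on C6. At the transition state six of the eight named atoms form a ring, and a bond that changes lies outside it.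

Side by side, the drawings differ in their atoms and in what is built. The first reactant has six heavy atoms, three carbons, one nitrogen and two oxygens; the second has seven, three carbons and four nitrogens, with no oxygen at all. The first reaction makes a ring out of a chain, and its heavy atoms change partners. The second reaction keeps its ring, every heavy atom keeps its neighbours, and the double bonds are redistributed. Each side of each reaction shows one connected structure, and each reaction keeps its count of bonds to hydrogen. Across the pair, in the second reaction a hydrogen is among the atoms whose bonds form or break, in the first reaction none is; both start from one molecule and end as one; the two are paired because their electronic barriers lie within 5.0 kcal/mol, their heavy atoms within three, they share no molecule and are not of one class.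

All barriers here stand at ωB97M-V/def2-TZVP on geometries from B3LYP-D3(BJ)/def2-SVP in the gas phase; each barrier is counted from the minimum at the reactant end of the path. Temperature 298.15 K; zero-point and thermal terms from a frequency calculation at B3LYP-D3(BJ)/def2-SVP.

The first reaction's barrier in kcal/mol: electronic energy 94.6; with zero-point energy 92.4; enthalpy 91.9; free energy (harmonic, 1 atm) 93.7; free energy (low modes after Grimme, 1 M) 93.2.

For the second reaction, in kcal/mol: 94.9 in electronic energy, 91.2 with zero-point energy, 90.5 as an enthalpy, 92.0 as a free energy (harmonic, 1 atm), 92.0 as a free energy (low modes after Grimme, 1 M).

A move of the standard state from 1 atm to 1 M changes neither free-energy barrier: one species goes in and one saddle point comes out in each reaction. Apart from the standard state, the last step moves the first reaction's barrier by -0.5 and the second's by 0.0 kcal/mol: the low modes' treatment after Grimme.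

In electronic energy the two barriers lie within 1.0 kcal/mol of each other; in free energy (low modes after Grimme, 1 M) the first reaction's is the higher by 1.2 kcal/mol. Zero-point energy changes the first reaction's barrier less the second's by +1.5, the step to enthalpy by +0.2, the step to free energy by +0.3 and the last step by -0.5 kcal/mol: +1.5 kcal/mol in all, from -0.3 kcal/mol in electronic energy to +1.2 kcal/mol in free energy (low modes after Grimme, 1 M); a plus raises the first reaction's barrier against the second's. No other step moves the gap as far as zero-point energy does; among pairs of this kind (a hydrogen at the changing bonds in one reaction alone; both from one molecule to one) drawn as this one is, computed alike, in which one step leads at all, it is that step in 74 of every 100. Adding zero-point energy moves the second reaction's barrier by -3.7 and the first reaction's by -2.2 kcal/mol: the second reaction's step is the lower by 1.5 kcal/mol.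

The bond N14-H14, which breaks in the second reaction, sits in the amino group on C5, outside the ring as drawn. The first reaction has five modes above 2,500 cm-1 in the reactant and five at the saddle point; the second has four and three; in both the first count equals the number of bonds to hydrogen atoms; in the second reaction one bond to hydrogen breaks, N14-H14, and one such mode is missing at the saddle point; in the first reaction none breaks and none is missing. For the bonds to hydrogen on both drawings and for everything else, the modes above 2,500 cm-1 move the first reaction's barrier by -0.1 and the second's by -5.3 kcal/mol: the second reaction's part is the lower by 5.2 kcal/mol; all other modes together move the first's by -2.1 and the second's by +1.6 kcal/mol. Within the pair drawn at the outset, as in 79 of 100 pairs of this kind, the reaction with a hydrogen among the atoms whose bonds form or break has the lower zero-point step; this share is counted over all pairs of the kind, and asks only which zero-point step is the lower.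

The modes above 2,500 cm-1 are the stretches of the bonds to hydrogen; in the second reaction the hydrogen whose bond breaks has no such stretch at the saddle point, and that stretch's zero-point energy comes off the barrier; of the 5.2 kcal/mol that the modes above 2,500 cm-1 put between the two zero-point steps, all other modes together take back 3.7 kcal/mol.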